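`CN(C)C(=O)[C:6]1=[C:5](Cl)[CH2:4][N:9]=[N:7][CH2:8]1`

In the reactant, chlorine sits on C5 and a dimethylamide group, attached through its carbonyl carbon, sits on C6; these two ring carbons share the carbon-carbon double bond, and each has a methylene neighbour, C4 beside C5 and C8 beside C6. The reaction as drawn is `CN(C)C(=O)[C:6]1=[C:5](Cl)[CH2:4][N:9]=[N:7][CH2:8]1>>CN(C)C(=O)[C:6]([C:5](Cl)=[CH2:4])=[CH2:8].[N:9]#[N:7]`. The step drawn here, read from left to right, is a retro-Diels-Alder loss of dinitrogen from a 3,6-dihydropyridazine to a diene. The reactant `CN(C)C(=O)[C:6]1=[C:5](Cl)[CH2:4][N:9]=[N:7][CH2:8]1` is a six-membered ring of four carbons and two nitrogens, in which C4 is bonded to N9, C8 to N7, and N7 to N9 by a double bond. Two bonds break: C4-N9 and C8-N7. The nitrogen pair leaves as dinitrogen `[N:9]#[N:7]`, in which N7-N9 is a triple bond. In the carbon fragment `[CH2:4]=[C:5](Cl)[C:6](=[CH2:8])C(=O)N(C)C`, C4-C5 and C6-C8 are double bonds, and C5-C6, double in the ring, drops to a single bond. C5 and C6 are the inner carbons of the diene, and C4 and C8 are its two methylene ends. No structure was relaxed in a solvent model: each such model acts on the gas-phase geometries as they are; the zero of every barrier is the reactant at its lowest located minimum; all barriers rest on electronic energies from B3LYP-D3(BJ)/def2-SVP. For this step the calculation gives a barrier of 11.3 kcal/mol in the gas phase and of 12.0 kcal/mol in a conductor-like polarizable continuum model of toluene, a shift of +0.7 kcal/mol with the change of medium. Taking the 345 counted steps of the class together, eight of ten shifts lie from +0.5 kcal/mol to +1.2 kcal/mol, around a median of +1.0 kcal/mol; this step, itself counted, lies within that span. For a further step that belongs to this class, to get the barrier in the conductor-like model of toluene, add 1.0 kcal/mol to the one in the gas phase, the margin being 0.5 kcal/mol, the span's greatest distance from the median; such a margin leaves the continuum model's own error aside. Taking this step as the case, 11.3 kcal/mol plus 1.0 kcal/mol is 12.3 kcal/mol; in the conductor-like model of toluene the calculation finds 12.0 kcal/mol; the two lie 0.3 kcal/mol apart, inside the margin; with nothing added the gap would be 0.7 kcal/mol.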